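Which bonds change in the step `CC[S:9][O:5][CH2:7][C:4]#[CH:3]>>CC[S@@:9]([CH:3]=[C:4]=[CH2:7])=[O:5]`, and what margin belongs on a further step of its class? The bond C3-S9 has to form and the bond C7-O5 has to break. As drawn, from left to right, this step is a [2,3]-sigmatropic rearrangement of a propargylic sulfenate to an allenyl sulfoxide. The reactant `[CH:3]#[C:4][CH2:7][O:5][S:9]CC` is an open chain: S9 carries an ethyl group and O5, O5 is joined to the methylene carbon C7, and C7 is joined to the alkyne carbon C4, whose partner C3 is the terminal alkyne carbon with one hydrogen. The product `[CH2:7]=[C:4]=[CH:3][S@@:9](=[O:5])CC` has S9 bonded to the ethyl group, to O5 and to C3, and it is drawn with a defined configuration at sulfur. O5-S9 rises to a double bond, and C4-C7 rises to a double bond. C3-C4, a triple bond in the reactant, drops to a double bond. C3, C4 and C7 make up the allene chain, with C4 in the middle, one hydrogen on C3 and a methylene end at C7. The energies are electronic, in the gas phase; the two levels differ in how the energy is computed, not in the structures: the geometries are those of B3LYP-D3(BJ)/def2-SVP; each reaction energy is taken between the reactant and the product, each at its lowest located minimum. The reaction energy of this step is 4.4 kcal/mol at B3LYP-D3(BJ)/def2-SVP, -4.1 kcal/mol at ωB97M-V/def2-TZVP: a shift of -8.5 kcal/mol; so the reaction energy changes sign with the level. Over 89 counted steps of this class, the shift has a median of -7.8 kcal/mol, eight of ten from -9.2 kcal/mol to -6.7 kcal/mol; this step, one of those counted, lies inside that span. As to a further step of the class, the reaction energy at ωB97M-V/def2-TZVP is estimated as the one at B3LYP-D3(BJ)/def2-SVP less 7.8 kcal/mol; 1.4 kcal/mol is the margin, that span's farthest reach from its median; the margin is on the shift between the two levels alone, not on how accurate either level is. Applied to this step, the rule turns 4.4 kcal/mol into -3.4 kcal/mol (less 7.8 kcal/mol), against -4.1 kcal/mol at ωB97M-V/def2-TZVP, a gap of 0.7 kcal/mol, inside the margin.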